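`C[C:2](C)=[CH2:7].C[C:3](=O)[O:5]O`

Reacting atoms as drawn, with their groups: C2 carries two methyl groups, C7 is a methylene end, C3 is a carbonyl carbon with a methyl group on it, and O5 is the peroxide oxygen joined to C3, with the hydroxyl oxygen as its other neighbour: `C[C:2](C)=[CH2:7].C[C:3](=O)[O:5]O>>C[C:3](=O)[C:2](C)(C)[CH2:7][O:5]O`. What changes in this step is this: a carbon-carbon bond forms, a carbon-oxygen bond forms, a carbon-oxygen bond breaks and a carbon-carbon double bond becomes a single bond; the class of this step holds steps that start from two molecules, taken from a public data set and computed anew, that share one pattern of such changes with it. Of a structure only the changing bonds, and which of them have an atom in common, decide on membership; 10 non-hydrogen atoms is the largest member's size.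

The alkene `[CH2:7]=[C:2](C)C` is isobutene, and the other molecule, `C[C:3](=O)[O:5]O`, is peracetic acid. In the acid, C3-O5 breaks. C3-C2 forms at the alkene carbon with the two methyl groups, and O5-C7 forms at the methylene end. C2-C7 drops to a single bond. At the saddle point the reacting atoms C2, C3, O5 and C7 form a ring of four atoms. The product `C[C:3](=O)[C:2](C)(C)[CH2:7][O:5]O` has C3-C2 and O5-C7 as its new bonds. C2 now bears four carbon neighbours: its two methyl groups, C7 and C3. C3 is a ketone carbon between its methyl group and C2. C7 bears two hydrogens, C2 and O5, and O5 heads a hydroperoxide group.

One level throughout, B3LYP-D3(BJ)/def2-SVP, geometries and harmonic frequencies included; 298.15 K, ideal gases at 1 atm each; in this class two molecules meet at the saddle point; each barrier is taken from the separated molecules. Zero-point energy, thermal enthalpy and entropy all change on the way up; the first two changes, and minus the temperature times the third, make the electronic barrier a free energy of activation. In electronic energy the barrier is 53.6 kcal/mol, in free energy 66.6 kcal/mol: this step's correction comes to +13.0 kcal/mol. Two molecules become one unit at the saddle point, so free motion turns into vibration: the entropy term alone comes to +13.1 kcal/mol. Among 170 steps of this class the correction runs from +9.8 kcal/mol to +14.2 kcal/mol in four cases of five, with +12.6 kcal/mol as its median; the step told here lies inside that range. A margin of 2.8 kcal/mol around the electronic barrier plus 12.6 kcal/mol took in at least four in five of these steps: keep it for a further step. For this step the sum is 66.2 kcal/mol, the computed barrier 66.6 kcal/mol: a gap of 0.4 kcal/mol, inside the margin.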